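In `[H]/[N:4]=[CH:3]/[C:2](C)=[CH:6]/N.O[CH3:7]>>C/[C:2]([CH:6](N)[CH2:7]O)=[CH:3]/[NH2:4]`, the bonds to be made are C7-C6 and N4-H7, and the bond to be broken is C7-H7. The steps of one class all share one pattern of changing bonds between the same elements; in this step a carbon-carbon bond forms, a hydrogen-nitrogen bond forms, a carbon-hydrogen bond breaks, a carbon-carbon single bond becomes a double bond, a carbon-carbon double bond becomes a single bond and a carbon-nitrogen double bond becomes a single bond; the members are steps that start from two molecules, taken from a public data set and computed anew. The sorting looks at the changing bonds and at which of them share an atom, at nothing beyond in the molecules; the members hold up to 9 non-hydrogen atoms.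

What are the two molecules? One is an open chain of four heavy atoms, N4, C3, C2 and C6. N4 bears one hydrogen and is doubly bonded to C3, which bears one hydrogen and is singly bonded to C2. C2 bears a methyl group and is doubly bonded to C6, which bears one hydrogen and an amino group. The other is methanol: C7 bears the hydroxyl group and three hydrogens, and H7 is one of those three.

Where do the new bonds lie? C7-C6 joins the methanol carbon to the amino-bearing end of the chain, and N4-H7 places the hydrogen taken from C7 on the nitrogen at the other end.

What happens to the bonds along the chain? C3-N4 drops to a single bond, C3-C2 rises to a double bond, and C2-C6 drops to a single bond. At the saddle point the reacting atoms H7, C7, C6, C2, C3 and N4 form a ring of six.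

What is new in the product? C6 now bears one hydrogen, the amino group and C7, a methylene carbon with the hydroxyl group, and N4 now bears two hydrogens as an amino group on C3.

The two barriers are taken from the separated molecules; one level serves throughout, B3LYP-D3(BJ)/def2-SVP, for geometries and harmonic frequencies too; free energies are for ideal gases at 1 atm each, 298.15 K; in this class two molecules meet at the saddle point. From electronic to Gibbs free energy a barrier adds three changes: zero-point energy, thermal enthalpy, and entropy times minus the temperature. This step's barrier goes from 33.6 kcal/mol in electronic energy to 45.7 kcal/mol in free energy: by +12.1 kcal/mol. +13.9 kcal/mol is the entropy term by itself: where two molecules moved and turned freely, one unit does so at the saddle point, and the rest has become vibration. 48 steps counted for the class: a median correction of +10.1 kcal/mol, four in five between +8.0 kcal/mol and +11.2 kcal/mol; this step's correction lies over that range. With 10.1 kcal/mol added, the electronic barrier met the barrier in free energy within 2.1 kcal/mol in at least four of five counted steps; the same serves for a further step of the class. 33.6 kcal/mol plus 10.1 kcal/mol makes 43.7 kcal/mol; computed: 45.7 kcal/mol; the gap, 2.0 kcal/mol, lies inside the margin; the margin is the longer of that range's two sides from the median, so a step beyond the end nearer the median can still lie inside it.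

How often such an estimate holds was counted on some computed cases of the class; for further cases it may hold less often.

With the geometries unchanged, a better level, ωB97M-V/def2-TZVP, gives this step an electronic barrier of 42.6 kcal/mol.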